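At the reactant end of the path stands one molecule, and everything in this step has to be worked out from its drawing: `COC(OC)[CH-:8][S@@+:4](C)[CH:2](C)[CH3:1]>>COC(OC)[CH2:8][S:4]C.C[CH:2]=[CH2:1]`

The step drawn here, read from left to right, is an alpha',beta elimination of a free sulfonium ylide over five centres, the ylide carbon taking the beta hydrogen, giving an alkene and a sulfide.

Read the left side atom by atom. C8 carries the formal negative charge and one hydrogen, and it is bonded to a carbon that holds two methoxy groups. Its neighbour S4 carries the formal positive charge and is bonded to three carbons: C8, a methyl group and C2. C2 holds one hydrogen, a methyl group and the carbon C1. C1 holds three hydrogens, and H1 is one of them. Walking from C8 through S4, C2 and C1 to H1 takes in five atoms.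

On the right stand two molecules, the sulfide `COC([CH2:8][S:4]C)OC` and the alkene `[CH2:1]=[CH:2]C`. The sulfide keeps C8, S4, the methyl group on S4 and both methoxy groups, and C8 now holds the former H1. The formal charges are gone. C1 is the methylene end of the alkene and C2 is its inner carbon. Three drawn bonds must change: H1-C8 forms, H1-C1 breaks and C2-S4 breaks. C1-C2 rises to a double bond.

Unless something else is named, barriers are counted from the minimum at the reactant end of the path and given in electronic energy, in the gas phase, at B3LYP-D3(BJ)/def2-SVP. The charges are IAO charges and the bond orders are of Wiberg's kind, in the IAO basis. Look at H1 with its two carbons, and at the bond between C2 and S4: at 1% of the stretch of the path in which the bonds change, the electronic energy at B3LYP-D3(BJ)/def2-SVP in the gas phase is 3.1 kcal/mol above the minimum at the reactant end of the path, with H1-C8 at 2.37 Å (bond order 0.04), H1-C1 at 1.11 Å (0.92), C2-S4 at 2.00 Å (0.67).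

Where does the transition state lie? 50% of the stretch of the path in which the bonds change lies before the transition state. Judged by how far the bond changes have come at the transition state, 34% on average (under 40% early, over 60% late), the transition state is early; the per cent of the stretch says where it lies on the way, which is another measure.

How high is the climb to it? The calculation gives the step a barrier of 9.1 kcal/mol at B3LYP-D3(BJ)/def2-SVP in the gas phase, in electronic energy, above the minimum at the reactant end of the path. Beside it stands a barrier of 18.6 kcal/mol at ωB97M-V/def2-TZVP//B3LYP-D3(BJ)/def2-SVP in the gas phase, in electronic energy, above the minimum at the reactant end of the path.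

Return to H1, C1, C8 and the pair C2 and S4: at 50% of the stretch of the path in which the bonds change, the electronic energy at B3LYP-D3(BJ)/def2-SVP in the gas phase is 9.1 kcal/mol above the minimum at the reactant end of the path, with H1-C8 at 1.69 Å (bond order 0.27), H1-C1 at 1.22 Å (0.67), C2-S4 at 2.36 Å (0.41). At 50% of that stretch the path is not yet at its end: the energy there lies 42.2 kcal/mol above the minimum at the product end of the path. The step comes with a -33.1 kcal/mol reaction energy at B3LYP-D3(BJ)/def2-SVP in the gas phase, in electronic energy, between the minima at the two ends of the path.

Do the two bonds to H1 change one after the other, or together? Along the path H1-C1 and H1-C8 change together.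

And how does C2-S4 stand against H1-C8 at the transition state? At the transition state, C2-S4 is further along than H1-C8.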